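How far apart do the two calculated barriers of this step lie, and what should I allow for on a next step of its kind?

Begin with the drawing of the reaction and what sits on its reacting atoms: `O[CH:3]=[O:9].[H]/[N:2]=[C:7](\C)N>>C[C@@:7]1(N)[O:9][C@@H:3](O)[NH:2]1`. A class here gathers steps in which the same bonds change; in this step a carbon-nitrogen bond forms, a carbon-oxygen bond forms, a carbon-nitrogen double bond becomes a single bond and a carbon-oxygen double bond becomes a single bond; its fellow members are steps that start from two molecules, from a public data set, recomputed here. Membership goes by the changing bonds and by which of them share an atom, not by what else the molecules bear; the largest member has 9 non-hydrogen atoms.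

The left molecule is formic acid, `[O:9]=[CH:3]O`. Its C3 bears one hydrogen and a hydroxyl group, and it is double-bonded to O9. The right molecule is acetamidine, `[H]/[N:2]=[C:7](\C)N`. Its C7 bears a methyl group and an amino group, and it is double-bonded to N2, which bears one hydrogen. Each molecule brings one double bond to the step, and the two molecules join across those double bonds. N2 of the amidine attaches to the carbon of the acid, and N2-C3 forms. O9 of the acid attaches to the carbon of the amidine, and C7-O9 forms. C3-O9 drops to a single bond, and C7-N2 drops to a single bond. At the saddle point, the reacting atoms form a ring of four atoms. The product, `C[C@:7]1(N)[NH:2][C@H:3](O)[O:9]1`, has a new four-membered ring of one nitrogen, one oxygen and two carbons. In it, C3 bears a hydroxyl group and a hydrogen, C7 bears a methyl group and an amino group, and N2 bears one hydrogen.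

Barriers from the separated molecules, in electronic energy, in the gas phase, on geometries optimised at B3LYP-D3(BJ)/def2-SVP. -4.4 kcal/mol: by so much this step's barrier moves from B3LYP/def2-SVP, 38.4 kcal/mol, to B3LYP-D3(BJ)/def2-SVP, 34.0 kcal/mol. Its class, 88 steps computed alike, has a median of -4.7 kcal/mol for that change, with eight of ten from -5.9 kcal/mol to -3.9 kcal/mol: this step lies inside that span. For a next step of this class computed alike, add the class's median to its barrier at B3LYP/def2-SVP and allow 1.2 kcal/mol either way for the barrier at B3LYP-D3(BJ)/def2-SVP: the sum lay that near in eight of ten or more of the steps counted. If nothing is added, this step's barrier at B3LYP/def2-SVP is 4.4 kcal/mol off the one at B3LYP-D3(BJ)/def2-SVP; the class's median added gives a sum of 33.7 kcal/mol, 0.3 kcal/mol away: within the allowance. This step is one of the 88 steps counted.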